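Two bonds are at stake in `Fc1cccc([C:2]([C:4]2=[C:1]([CH3:3])CCC2)=[O:7])c1>>Fc1cccc(/[C:2](=[C:4]2\CCC[C:1]2=[CH2:3])[OH:7])c1`: H3-O7 forms and H3-C3 breaks. As drawn, from left to right, this step is a [1,5] sigmatropic shift of hydrogen from a methyl group, cis to the carbonyl group, to the oxygen of an enone or enal, giving a dienol. The reactant carries a five-membered carbocycle. In that ring C1 and C4 share the double bond; C1 bears the methyl carbon C3, and C4 bears the carbonyl carbon C2, whose oxygen is O7. C2 also carries the fluorophenyl group. Between the two drawn structures, C3-C1 rises to a double bond, C4-C2 rises to a double bond, C1-C4 drops to a single bond and C2-O7 drops to a single bond.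

The saddle point and the minima on both sides were optimised at B3LYP-D3(BJ)/def2-SVP in the gas phase; every other level below is a single point on those geometries. How high is the barrier for taking H3 from C3 to O7? How far does that number differ from one level to the next? And what happens to the reaction energy across the same levels? Unless something else is named, an energy here is an electronic energy at B3LYP-D3(BJ)/def2-SVP in the gas phase and a barrier is counted from the reactant at its lowest located minimum.

The shifts come first. The opening single point keeps the name of the functional and takes another basis set: with B3LYP-D3(BJ)/def2-SVP as the reference, B3LYP/6-31G(d)//B3LYP-D3(BJ)/def2-SVP gives a barrier, counted from the reactant at its lowest located minimum, that is 3.5 kcal/mol higher, in electronic energy in the gas phase (this shift includes the effect of dropping the dispersion correction). The next case keeps the basis set and takes another functional: with B3LYP-D3(BJ)/def2-SVP as the reference, PBE0-D3(BJ)/def2-SVP//B3LYP-D3(BJ)/def2-SVP gives a barrier, counted from the reactant at its lowest located minimum, that is 1.6 kcal/mol lower, in electronic energy in the gas phase. Then both parts of the name are new: with B3LYP-D3(BJ)/def2-SVP as the reference, M06-2X/6-311+G(d,p)//B3LYP-D3(BJ)/def2-SVP gives a barrier, counted from the reactant at its lowest located minimum, that is 3.5 kcal/mol higher, in electronic energy in the gas phase. The following level keeps that basis set and takes a further functional: with B3LYP-D3(BJ)/def2-SVP as the reference, ωB97X-D/6-311+G(d,p)//B3LYP-D3(BJ)/def2-SVP gives a barrier, counted from the reactant at its lowest located minimum, that is 4.6 kcal/mol higher, in electronic energy in the gas phase. The final level keeps that functional and takes another basis set: with B3LYP-D3(BJ)/def2-SVP as the reference, ωB97X-D/def2-TZVP//B3LYP-D3(BJ)/def2-SVP gives a barrier, counted from the reactant at its lowest located minimum, that is 4.2 kcal/mol higher, in electronic energy in the gas phase.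

The barriers themselves stand in the same order, behind the geometry's own level. That level opens the series with a barrier of 28.1 kcal/mol above the reactant at its lowest located minimum, in electronic energy at B3LYP-D3(BJ)/def2-SVP in the gas phase. The first single point brings a barrier of 31.6 kcal/mol above the reactant at its lowest located minimum, in electronic energy at B3LYP/6-31G(d)//B3LYP-D3(BJ)/def2-SVP in the gas phase. Next stands a barrier of 26.5 kcal/mol above the reactant at its lowest located minimum, in electronic energy at PBE0-D3(BJ)/def2-SVP//B3LYP-D3(BJ)/def2-SVP in the gas phase. The third single point brings a barrier of 31.6 kcal/mol above the reactant at its lowest located minimum, in electronic energy at M06-2X/6-311+G(d,p)//B3LYP-D3(BJ)/def2-SVP in the gas phase. The pair that closes the series has a barrier of 32.7 kcal/mol above the reactant at its lowest located minimum, in electronic energy at ωB97X-D/6-311+G(d,p)//B3LYP-D3(BJ)/def2-SVP in the gas phase and a barrier of 32.3 kcal/mol above the reactant at its lowest located minimum, in electronic energy at ωB97X-D/def2-TZVP//B3LYP-D3(BJ)/def2-SVP in the gas phase.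

Now the reaction energies, again in that order of levels. The series opens with a reaction energy that comes to 12.1 kcal/mol between the reactant and the product, each at its lowest located minimum, in electronic energy at B3LYP-D3(BJ)/def2-SVP in the gas phase. The first single point brings a reaction energy that comes to 16.6 kcal/mol between the reactant and the product, each at its lowest located minimum, in electronic energy at B3LYP/6-31G(d)//B3LYP-D3(BJ)/def2-SVP in the gas phase. Next stands a reaction energy that comes to 11.8 kcal/mol between the reactant and the product, each at its lowest located minimum, in electronic energy at PBE0-D3(BJ)/def2-SVP//B3LYP-D3(BJ)/def2-SVP in the gas phase. The third single point brings a reaction energy that comes to 11.2 kcal/mol between the reactant and the product, each at its lowest located minimum, in electronic energy at M06-2X/6-311+G(d,p)//B3LYP-D3(BJ)/def2-SVP in the gas phase. The closing pair has a reaction energy that comes to 14.3 kcal/mol between the reactant and the product, each at its lowest located minimum, in electronic energy at ωB97X-D/6-311+G(d,p)//B3LYP-D3(BJ)/def2-SVP in the gas phase and a reaction energy that comes to 13.9 kcal/mol between the reactant and the product, each at its lowest located minimum, in electronic energy at ωB97X-D/def2-TZVP//B3LYP-D3(BJ)/def2-SVP in the gas phase.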